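Faced with `Clc1ccc(/[CH:7]=[S+:4]/[O-:6])cc1.CC(=O)[C:1]#[CH:8]>>CC(=O)[C:1]1=[CH:8][O:6][S:4][C@H:7]1c1ccc(Cl)cc1`, the forecaster pictured a three-atom dipole running from C7 through S4 to O6, with the negative charge on the terminal oxygen and the chloroaryl group on the carbon end. As drawn, from left to right, this step is a 1,3-dipolar cycloaddition of a sulfine (a thiocarbonyl oxide) to an alkyne. Partner A is `[O-:6]/[S+:4]=[CH:7]/c1ccc(Cl)cc1`, which bears S4, O6 and C7, and partner B is `[CH:8]#[C:1]C(C)=O`, which bears C1 and C8. Read off the drawing, C1 carries the methyl ketone group and C8 is the terminal carbon of the triple bond. The new bonds C7-C1 and O6-C8 close a five-membered ring of C1, C8, O6, S4 and C7, in which C7-S4 drops to a single bond and C1-C8 stands as a double bond.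

The forecaster reasoned that the carbonyl group would pull electron density out of the triple bond and leave C8 as the more electron-poor site. It reasoned that partner A would be electron-rich and partner B electron-poor, with donation from the sulfine into the alkyne as the main interaction. As the anionic terminus, O6 should reach for C8, while C7 should move toward C1. The forecaster expected the O6-C8 bond to be more developed at the transition state than C7-C1. It thought that the aryl group on C7 would spread the developing charge and would add to the delay on that side. For the barrier, the forecaster reasoned that the linear alkyne would have to bend and that the sulfine would lose its conjugation. It thought that aryl stabilization of the reactant would raise the price further. The forecaster reasoned that a new five-membered ring and a strongly downhill reaction should keep the transition state from being late. The forecaster concluded that bond formation partly advanced at both ends would make it central.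

The calculation locates a saddle point with a single imaginary frequency of 433i cm-1, and along the path the bonds change in one stage. As for the motion itself, C7-C1 makes up 20% of the stretching of the two forming bonds in the imaginary mode, and O6-C8 makes up 80% of the stretching of the two forming bonds in the imaginary mode. The optimised structure has C7-C1 measuring 2.50 Å at the transition state. The forecast of 2.45 Å for C7-C1 was 0.05 Å too short, which counts as a hit. The other new bond shows O6-C8 measuring 1.86 Å. The forecast of 2.05 Å for O6-C8 was 0.19 Å too long. The closed ring has C7-C1 measuring 1.52 Å at the product end of the path and O6-C8 measuring 1.34 Å.

The charges are IAO charges and the bond orders are of Wiberg's kind, in the IAO basis, at B3LYP-D3(BJ)/def2-SVP. The two new bonds stand at C7-C1 with a bond order of 0.20 at the transition state and O6-C8 with a bond order of 0.45. Elsewhere among the reacting atoms the structure shows C7-S4 with a bond order of 1.35, C1-C8 with a bond order of 2.37 and O6-S4 with a bond order of 1.09. Along the path, C7-C1 has made 20% of its change in bond order, and O6-C8 has made 38% of its change in bond order. The two forming bonds have made 29% of their change in bond order on average. The blind forecast that the transition state would be central does not hold: the saddle point is early.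

Energies are given in electronic energy at ωB97M-V/def2-TZVP//B3LYP-D3(BJ)/def2-SVP in the gas phase, unless something else is named, and a barrier is counted from the complex of the two partners. The overall step comes out with a reaction energy of -52.4 kcal/mol in electronic energy between the minima at the two ends of the path at ωB97M-V/def2-TZVP//B3LYP-D3(BJ)/def2-SVP in the gas phase. Turning to the height of the climb, with the saddle point and the minima on both sides kept as optimised at B3LYP-D3(BJ)/def2-SVP, the barrier in electronic energy above the complex of the two partners in the gas phase comes to 12.0 kcal/mol at B3LYP-D3(BJ)/def2-SVP, 12.0 kcal/mol at B3LYP-D3(BJ)/6-31G(d), 10.7 kcal/mol at PBE0-D3(BJ)/def2-SVP, 17.8 kcal/mol at ωB97X-D/6-311+G(d,p) and 20.3 kcal/mol at ωB97M-V/def2-TZVP. The blind forecast of 22.0 kcal/mol for the barrier in electronic energy above the complex of the two partners at ωB97M-V/def2-TZVP//B3LYP-D3(BJ)/def2-SVP in the gas phase was 1.7 kcal/mol too high, which counts as a hit.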